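You start with the bonds that have to be made and broken, so here is the step as drawn: `CC(=O)c1ccc[n:6][c:8]1[N:1]=[N+:2]=[N-:5]>>CC(=O)c1ccc[n:6]2[c:8]1[n:1][n:2][n:5]2`. One bond has to be made, N6-N5, and no bond has to be broken outright. Three others, C8-N1, N1-N2 and N2-N5, link the same atoms on both sides of the arrow, and their bond orders are what changes as they become aromatic.

What are you looking at on the left? A six-membered ring with N6 as its ring nitrogen. C8 stands next to N6 and carries the azide chain through N1. The chain runs from N1 through N2 to the terminal nitrogen N5. The other ring neighbour of C8 bears the acetyl group.

Where are the formal charges? As drawn, N2 carries a plus and N5 a minus, and N1 is double-bonded to N2, which is double-bonded to N5. The right-hand side is drawn with no formal charges anywhere.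

What does the new bond close? Count along the path from N6: C8, N1, N2, N5, and back to N6. That is five atoms, so a five-membered ring closes, made of four nitrogens and one carbon. It shares N6 and C8 with the six-membered ring, so the product is a fused pair of rings.

Does anything leave? No: every atom on the left stands on the right, so one molecule turns into another with no partner. The acetyl group is drawn the same on both sides. N6 has two bonded neighbours on the left and three on the right, where N5 joins them. C8 keeps the same three neighbours throughout.

So you have one step, one new bond and one saddle point between two minima. How high is that saddle point?

Energies are electronic, at B3LYP-D3(BJ)/def2-SVP; the barrier is counted from the minimum at the reactant end of the path; each number in a solvent rests on single points at the gas-phase geometries and is set against the gas phase; 0.5 kcal/mol or less counts as about the same. The calculation finds a barrier of 19.0 kcal/mol in the gas phase. The conductor-like model lowers the barrier by 0.5 kcal/mol in acetonitrile and lowers it by 0.2 kcal/mol in toluene: both count as about the same as in the gas phase. SMD lowers the barrier by 1.3 kcal/mol in acetonitrile and lowers it by 0.9 kcal/mol in toluene. For acetonitrile SMD leaves the barrier 0.8 kcal/mol below the conductor-like model's, the larger of the two gaps between the models. The charges are IAO charges. The labelled atoms are the ring nitrogen N6, its neighbour C8, and N1, N2 and N5 of the azide chain, and the bonds that change at them are the new bond N6-N5, then C8-N1, N1-N2 and N2-N5. The labelled atoms bear 0.36 e less charge, whatever its sign, at the transition state than at the reactant end of the path. Take 100 steps computed alike whose labelled atoms bear over 0.10 e less charge, signs aside, at the transition state: acetonitrile in the conductor-like model lowers the barrier in 31 of them, leaves it about the same in 35 and raises it in 34; this step is among the 35 with about the same barrier; in SMD acetonitrile lowers this step's barrier.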